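Look at the two molecules the way the forecaster did, with nothing but the drawings: `O[N:4]=[CH2:1]` and `C=[CH:7][N:3](C)C`, giving `C=[CH:7][N:4](O)[CH2:1][N:3](C)C`. Its first thought was of a four-centre exchange, and it expected such an exchange to be electronically awkward. The forecaster reasoned that the orbitals of the four atoms could not all overlap in phase at once, so it expected a high barrier. It thought that the substituents would help somewhat. The forecaster pictured the lone pair on N3 as strongly nucleophilic and C1 as mildly electrophilic, so the new bond from N3 to C1 should be the shorter of the two forming bonds at the saddle point. The forecaster argued that the hydroxyl group would draw density from N4 and make it a poorer nucleophile toward C7, so the contact between C7 and N4 should be the longer one. On the look of the saddle point, it expected both forming bonds to be about equally far between unmade and made, and it guessed a central transition state.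

Before you see any result, read the drawings yourself. What has to change? In the reactants N3 carries two methyl groups and the vinyl carbon C7, and C1 is a methylene carbon doubly bonded to N4, which bears the hydroxyl group. In the product N3 is bonded to C1, and C7 is bonded to N4. N3-C1 forms, C7-N4 forms, and N3-C7 breaks. C1-N4 drops to a single bond. The reacting atoms C1, N4, C7 and N3 make up a ring of four atoms at the transition state.

The energies are electronic energies at B3LYP-D3/TZVP in the gas phase, each side as the set optimised it, each molecule on its own: the energies and the saddle point come from the RGD1 data set, which assigned the saddle point to this reaction with a trained classifier and reports no path followed from it at a DFT level. Ours are the bond orders (Wiberg, IAO basis) and the IAO charges, at B3LYP-D3(BJ)/def2-SVP on the set's geometries.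

Where do the atoms of that ring stand? Take the bond from the amine nitrogen to the methylene carbon: the optimised saddle point has an N3-C1 distance of 1.54 Å at the transition state. On that distance, the forecast of 1.90 Å for N3-C1 came out 0.36 Å too long. Now turn to the other new bond, where the calculation finds a C7-N4 distance of 1.88 Å. The forecast of 2.05 Å for C7-N4 came out 0.17 Å too long. You can set the two side by side: N3-C1 at the transition state, 1.54 Å, is shorter than C7-N4, 1.88 Å. The bond that breaks completes the geometry, with an N3-C7 distance of 1.62 Å at the transition state.

Lengths are one measure, so what do the bond orders say? Here the bond order of N3-C1 at the transition state, 0.86, is larger than that of C7-N4, 0.51. The breaking bond keeps a bond order of 0.75 for N3-C7 at the transition state, and the former double bond shows a bond order of 1.08 for C1-N4. How far has each bond come between its reactant and product values? In shares of the change, N3-C1 has made 86% of its change in bond order at the transition state, and C7-N4 has made 44% of its change in bond order. The two forming bonds are thus less evenly advanced than the forecaster expected, with N3-C1 well ahead. For the bond that breaks, N3-C7 has made 36% of its change in bond order. Averaged over the ring's changing bonds, the three forming and breaking bonds have made 55% of their change in bond order on average, and the spread among them is expressed as a synchronicity of 0.72 at the transition state. As for the character of the saddle point, the blind forecast that the transition state would be central holds: the transition state is central.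

That leaves the energies. What does the exchange yield overall? The computed balance is a -6.2 kcal/mol reaction energy. For the way back you have a 61.9 kcal/mol reverse barrier above the product. And how high is the climb in the forward direction? The data set has a barrier of 55.7 kcal/mol above the separate reactants. Regarding this height, the blind forecast of 41.0 kcal/mol for the barrier came out 14.7 kcal/mol too low.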